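Student: How do I work out what happens when this formyl amidine closes to a small ring, and how much it costs?

Here is the problem in full. Consider `C/[N:6]=[C:8](/N)[CH:4]=O>>C[N:6]1[C:4](=O)[CH:8]1N`. How high is the barrier above the reactant, and where between the two sides does the transition state stand? The convention for the answer comes next. The saddle point and the energies are the RGD1 data set's: electronic energies at B3LYP-D3/TZVP in the gas phase, each side as the set optimised it. The set assigned the saddle point to this reaction with a trained classifier and reports no path followed from it at a DFT level. Bond orders (Wiberg, IAO basis) and IAO charges are ours, at B3LYP-D3(BJ)/def2-SVP on the set's geometries.

Read the drawn structures side by side. In the reactant, C8 is double-bonded to N6 and carries an amino group and the formyl carbon C4, which holds H4 and a carbonyl oxygen. In the product, N6, C4 and C8 make a three-membered ring, and the former H4 sits on C8. So C4-N6 forms, C8-H4 forms, C4-H4 breaks, and C8-N6 drops to a single bond. Both events share C4, and the reacting atoms H4, C4, N6 and C8 form a ring of four atoms at the transition state.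

What does the hydrogen look like between its two carbons? The optimised saddle point has C4-H4 at 1.45 Å at the transition state and C8-H4 at 1.56 Å. How far has each bond come? On the hydrogen's two bonds: C4-H4 has made 59% of its change in bond order, and C8-H4 has made 34% of its change in bond order. For the ring closure, C4-N6 has made 62% of its change in bond order. Which of the two new bonds has come further? C4-N6 is further along than C8-H4 at the transition state.

Where does that place the saddle point as a whole? On average the three forming and breaking bonds stand at 52% of their change in bond order at the transition state, and the transition state is central.

How high is the climb? The calculation finds a 90.2 kcal/mol barrier above the reactant. How do the two sides compare in energy? The computed result is a reaction energy that comes to 27.5 kcal/mol. For the way back there is a reverse barrier of 62.6 kcal/mol above the product.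

In short: a barrier of 90.2 kcal/mol above the reactant at B3LYP-D3/TZVP; a central transition state.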